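Start with the drawn structures. The azide `C=C[N:4]=[N+:2]=[N-:7]` has a vinyl group on N4, the nitrogen that bears a substituent, and N7 at its free end. The alkyne `COC(=O)CC[C:1]#[CH:9]` has hydrogen on C9 and a saturated chain on C1, and that chain ends in a methyl ester. The reaction as drawn is `C=C[N:4]=[N+:2]=[N-:7].COC(=O)CC[C:1]#[CH:9]>>C=C[n:4]1[n:2][n:7][cH:9][c:1]1CCC(=O)OC`. N4-C1 and N7-C9 are the new bonds, and the vinyl group and the chain end up on neighbouring ring atoms, N4 and C1.

What is changed? The other alkyne is `CC(=O)OCC[C:1]#[CH:9]`, and the azide stays as it was. Two methylene groups separate the ester from C1 in both members. The ester is turned round: in the (methoxycarbonyl)methyl member the outer methylene group is bonded to the carbonyl carbon, and in the acetoxymethyl member it is bonded to the ester oxygen. The change touches neither reacting carbon and neither atom next to one.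

How much should that turn of the ester matter to the barrier? The forecaster reasoned that neither ester could conjugate with the triple bond. A weak inductive pull through the saturated chain would be all that remained. An oxygen on the chain carbon should withdraw somewhat more strongly than a carbonyl carbon there. The forecaster concluded that the two barriers would be essentially equal.

The setting, unless another is named: electronic energy, ωB97M-V/def2-TZVP//B3LYP-D3(BJ)/def2-SVP, the gas phase, with a barrier measured from the separated molecules. The blind forecast that the two barriers would come out about the same does not hold: the barrier in electronic energy above the separated molecules at ωB97M-V/def2-TZVP//B3LYP-D3(BJ)/def2-SVP in the gas phase for the (methoxycarbonyl)methyl member, 19.7 kcal/mol, is higher than that for the acetoxymethyl member, 18.0 kcal/mol. In the calculation, the barrier in electronic energy above the separated molecules at ωB97M-V/def2-TZVP//B3LYP-D3(BJ)/def2-SVP in the gas phase of the acetoxymethyl member lies 1.7 kcal/mol below that of the (methoxycarbonyl)methyl member. As for the size of the gap, the blind forecast of 0.4 kcal/mol for the gap between the two barriers in electronic energy above the separated molecules at ωB97M-V/def2-TZVP//B3LYP-D3(BJ)/def2-SVP in the gas phase came out 1.3 kcal/mol too small.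

What do the two transition states look like? The chain stands on C1. The bond to look at then is N4-C1, with N7-C9 beside it. N4-C1 at the transition state of the (methoxycarbonyl)methyl member, 2.24 Å, is longer than N7-C9, 2.11 Å. For the other ester, N4-C1 at the transition state of the acetoxymethyl member, 2.24 Å, is longer than N7-C9, 2.10 Å.

How far have these bonds come? By bond order is meant the Wiberg bond order in the IAO basis, at B3LYP-D3(BJ)/def2-SVP. On that measure and on the distances, the two members are about the same in the N4-C1 distance, the N7-C9 distance, the share of its change in bond order that N4-C1 has made and the share of its change in bond order that N7-C9 has made, all at the transition state. As for the place on the path, the transition state is early in both members.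

Where does the step end, once the ring has closed? The reaction energy in electronic energy between the separate, relaxed molecules of the two sides at ωB97M-V/def2-TZVP//B3LYP-D3(BJ)/def2-SVP in the gas phase for the (methoxycarbonyl)methyl member, -72.0 kcal/mol, is higher than that for the acetoxymethyl member, -73.3 kcal/mol.

And at the level used for the geometries? The barrier in electronic energy above the separated molecules at B3LYP-D3(BJ)/def2-SVP in the gas phase for the (methoxycarbonyl)methyl member, 12.6 kcal/mol, is higher than that for the acetoxymethyl member, 10.7 kcal/mol.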